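`O=C(C(F)(F)F)[C:4]1=[CH:8][C:6](=O)[CH2:7]1`

Study notes, structures before anything else. A trifluoroacetyl group sits on C4, attached through its carbonyl carbon, with the three fluorines on the carbon beyond that carbonyl. C6 carries a carbonyl oxygen of its own, C7 is a methylene with two hydrogens, and C8 bears one hydrogen. The step as drawn: `O=C(C(F)(F)F)[C:4]1=[CH:8][C:6](=O)[CH2:7]1>>O=C(C(F)(F)F)[C:4]([CH:8]=[C:6]=O)=[CH2:7]`.

The step drawn here, read from left to right, is an electrocyclic ring opening of a cyclobutenone to a vinylketene.

The reactant, `O=C1C=C(C(=O)C(F)(F)F)C1`, is a four-membered carbocycle holding a ring ketone and one ring carbon-carbon double bond. The product, `C=C(C=C=O)C(=O)C(F)(F)F`, has no ring at all: it is an open chain with a terminal methylene at one end of a carbon-carbon double bond and a ketene unit on the neighbouring carbon.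

Reading across the arrow, C6-C7 breaks, and that single cut is what opens the ring. No bond forms between atoms that were unbonded on the reactant side. C4-C7 rises to a double bond, which turns the former ring methylene C7 into the terminal methylene. C6-C8 also rises to a double bond, which makes C6 the central ketene carbon, doubly bonded on both of its sides. C8-C4 drops to a single bond, and that link now joins the ketene unit to the carbon bearing the trifluoroacetyl group.

The geometries, the harmonic frequencies and the energies all come from one level, B3LYP-D3(BJ)/def2-SVP in the gas phase; in this class one molecule becomes another; both reaction energies are differences between the reactant and the product, each at its lowest located minimum, product side less reactant side. The correction of this step is -0.7 kcal/mol: its reaction energy is -10.0 kcal/mol in electronic energy and -10.7 kcal/mol with zero-point energy. Every vibration keeps some energy even at absolute zero, its zero-point energy; as many molecules leave as entered, and what changes is how stiff the vibrations are. Over 14,077 computed steps of every class in which one molecule becomes another (up to 26 non-hydrogen atoms), the middle one of the corrections is 0.0 kcal/mol; four in five stay between -0.9 kcal/mol and +1.8 kcal/mol; so a step of no known class is estimated by its electronic reaction energy unchanged, with 1.8 kcal/mol as the margin. Among 919 counted steps of this class the median correction is -1.0 kcal/mol; -1.3 kcal/mol to -0.6 kcal/mol holds four in five; this step lies inside that range. Knowing the class sharpens the estimate: take 1.0 kcal/mol off the electronic reaction energy of a further step to reach the one with zero-point energy, margin 0.4 kcal/mol, as far as that range reaches from the median; the two margins come from how far the corrections scatter; the error of the level itself is in neither. Worked on this step, the rule by the count of molecules keeps -10.0 kcal/mol; computed: -10.7 kcal/mol; 0.7 kcal/mol apart, inside the count's margin of 1.8 kcal/mol. By the class's rule the estimate is -10.0 kcal/mol less 1.0 kcal/mol, or -11.0 kcal/mol: a gap of 0.3 kcal/mol to the computed -10.7 kcal/mol, inside that rule's margin of 0.4 kcal/mol; the nearer estimate is the class's.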